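`C/C(c1ccco1)=[C:9]1/[CH2:8][C:5](=O)[O:7]1`

The bonds at stake are C8-C9, C5-O7, C8-C5 and O7-C9, in `C/C(c1ccco1)=[C:9]1/[CH2:8][C:5](=O)[O:7]1>>CC(c1ccco1)=[C:9]=[O:7].O=[C:5]=[CH2:8]`.

As drawn, from left to right, this step is a [2+2] cycloreversion of a 4-alkylidene beta-lactone to two ketenes.

What is the reactant? `C/C(=[C:9]1/[CH2:8][C:5](=O)[O:7]1)c1ccco1` is a lactone whose four-membered ring runs from C5 to C8, from C8 to C9, from C9 to O7 and from O7 back to C5. C5 is the carbonyl carbon and bears the carbonyl oxygen outside the ring. C8 is a methylene carbon joined to C5 and C9. O7 is the ring oxygen, joined to C5 and C9. C9 carries a double bond to an alkene carbon outside the ring, and that unlabelled carbon bears a methyl group and a furan ring, attached through the furan carbon next to the furan oxygen.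

Which ring bonds are lost? Two of the four break, C8-C9 and C5-O7, and these two share no atom. Nothing forms between atoms that are apart in the reactant.

What becomes of the other two ring bonds? C8-C5 rises to a double bond, and O7-C9 rises to a double bond. The ring atoms thus leave in pairs: C9 with O7, and C5 with C8.

What is new in the products? In `CC(=[C:9]=[O:7])c1ccco1`, C9 now bears two double bonds, one to O7 and one to the carbon with the methyl group and the furan ring. In `[CH2:8]=[C:5]=O`, C5 now bears two double bonds, one to its carbonyl oxygen and one to C8, a methylene end.

Counted from the reactant at its lowest located minimum: electronic energies, gas phase, geometries from B3LYP-D3(BJ)/def2-SVP throughout. This step's barrier reads 46.2 kcal/mol at B3LYP-D3(BJ)/def2-SVP and 49.8 kcal/mol at ωB97M-V/def2-TZVP, a move by +3.6 kcal/mol. That move has a median of +2.0 kcal/mol in its class (55 steps computed alike) and runs from +0.8 kcal/mol to +3.6 kcal/mol in eight of ten: this step lies at the upper edge of that span. For a next step of this class computed alike: add the class's median to the barrier at B3LYP-D3(BJ)/def2-SVP and allow for 1.6 kcal/mol: in eight of ten or more of these steps the sum lay that near the barrier at ωB97M-V/def2-TZVP. On this step itself 46.2 kcal/mol with the median added gives 48.2 kcal/mol, 1.6 kcal/mol from the 49.8 kcal/mol at ωB97M-V/def2-TZVP: within that allowance; with nothing added the two barriers lie 3.6 kcal/mol apart; this step is one of the 55 steps counted.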